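Question: which bonds are made and which are altered when the two molecules of this step combine into one ring, and what stands on each reacting atom?

On the left, `Cl[C:4]#[N+:8][N-:9]c1ccccc1` carries a chlorine on C4 at one end of the chain C4, N8, N9 and a phenyl group on N9 at the other end; N8 bears the formal plus charge and N9 the formal minus charge. Beside it, `c1coc([CH:5]=[O:2])n1` is an aldehyde: C5 carries one hydrogen, a double bond to O2 and an oxazole ring, joined through the ring carbon that lies between the ring oxygen and the ring nitrogen. On the right stands `Cl[C:4]1=[N:8][N:9](c2ccccc2)[C@H:5](c2ncco2)[O:2]1`.

The step drawn here, read from left to right, is a 1,3-dipolar cycloaddition of a nitrile imine to a carbonyl group.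

The product is one molecule with a five-membered ring made of C4, N8, N9, C5 and O2. Two bonds are new: C4-O2 forms at the carbon that bears chlorine, and N9-C5 forms between the nitrogen that bears phenyl and the aldehyde carbon. No bond drawn on the left is lost outright. The triple bond C4-N8 is a double bond in the product, and O2-C5 drops to a single bond. The formal charges on N8 and N9 are gone. In the product, the neighbours of C4 are chlorine, N8 and O2, and those of N9 are N8, C5 and the phenyl group. C5 has four different neighbours, namely hydrogen, O2, N9 and the oxazole ring, and it is drawn with one definite configuration. O2, a terminal oxygen in the aldehyde, is a ring oxygen between C4 and C5.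

The energies are electronic, in the gas phase; both levels are run on one set of geometries, from B3LYP-D3(BJ)/def2-SVP; reaction energies are differences between the separate, relaxed molecules of the two sides. This step's reaction energy reads -52.9 kcal/mol at B3LYP-D3(BJ)/def2-SVP and -60.8 kcal/mol at ωB97M-V/def2-TZVP: a shift of -7.9 kcal/mol. Over 67 counted steps of this class, the shift has its median at -5.9 kcal/mol; -7.6 kcal/mol to -4.9 kcal/mol holds eight of ten; among those counted, this step lies under that span. For a further step in this class, the estimate of the reaction energy at ωB97M-V/def2-TZVP is the value at B3LYP-D3(BJ)/def2-SVP less 5.9 kcal/mol, give or take 1.7 kcal/mol, that span's farthest reach from its median; the margin is on the shift between the two levels alone, not on how accurate either level is. Applied to this step, the rule turns -52.9 kcal/mol into -58.8 kcal/mol (less 5.9 kcal/mol), against -60.8 kcal/mol at ωB97M-V/def2-TZVP; 2.0 kcal/mol apart, outside the margin.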